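Two adjacent saturated carbons carry the reacting groups in this open-chain molecule, drawn with its product as `C[CH:5]([O:3]N)[C:9](C)(C)[OH:1]>>C[CH:5]([OH:1])[C:9](C)(C)[O:3]N`. A class here gathers steps in which the same bonds change; in this step two carbon-oxygen bonds form and two carbon-oxygen bonds break; its fellow members are steps that start from one molecule, from two public data sets, recomputed here. The sorting looks at the changing bonds and at which of them share an atom, at nothing beyond in the molecule; the members hold up to 9 non-hydrogen atoms.

In the reactant, C5 is a secondary carbon bearing a methyl group, one hydrogen and O3, and O3 in turn carries an amino group. Its neighbour C9 is a tertiary carbon bearing two methyl groups and the hydroxyl oxygen O1. The structure has no ring and no formal charge as drawn, and the drawing assigns no configuration at C5, the one stereocentre of the reactant. Each carbon starts with a single oxygen substituent, and the step makes the two oxygens trade places. O3, with its amino group, passes from C5 to C9: C5-O3 breaks and C9-O3 forms. O1, with its hydrogen, passes the opposite way: C9-O1 breaks and C5-O1 forms. At the saddle point the reacting atoms C5, O3, C9 and O1 form a ring of four atoms. The product, an isomer of the reactant, is new in these two carbon-oxygen bonds: C5 now bears the hydroxyl group, and C9 bears the oxygen that carries the amino group.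

Geometries from B3LYP-D3(BJ)/def2-SVP; on them electronic energies in the gas phase, barriers from the minimum at the reactant end of the path. Between B3LYP-D3(BJ)/def2-SVP and ωB97M-V/def2-TZVP this step's barrier moves by +5.2 kcal/mol: from 76.1 kcal/mol to 81.3 kcal/mol. Over 127 steps of the class, computed alike, that change has a median of +3.4 kcal/mol; its middle eight tenths run from +0.9 kcal/mol to +5.3 kcal/mol: this step lies inside that span. What to allow for on a next step of this class computed alike: 2.5 kcal/mol around the barrier at B3LYP-D3(BJ)/def2-SVP with the class's median added, as in eight of ten or more of these steps. This step's own barriers, 76.1 kcal/mol at B3LYP-D3(BJ)/def2-SVP and 81.3 kcal/mol at ωB97M-V/def2-TZVP, differ by 5.2 kcal/mol; adding the median gives 79.5 kcal/mol and leaves 1.8 kcal/mol: within the allowance. This step belongs to the 127 steps counted.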